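`CC(=O)c1ccc(/[CH:4]=[CH:9]/[CH2:5][B:2](Cl)Cl)cc1>>CC(=O)c1ccc([C@H:4]([CH:9]=[CH2:5])[B:2](Cl)Cl)cc1`

`N#CC/[CH:4]=[CH:9]/[CH2:5][B:2](Cl)Cl>>N#CC[C@H:4]([CH:9]=[CH2:5])[B:2](Cl)Cl`

Each of the two reactions drawn here, read from left to right, is a 1,3-borotropic shift of an allylboron compound.

Both molecules carry the same working end: boron B2, holding two chlorines, sits on the methylene carbon C5, and C5 is joined to C9, which is double-bonded to C4. The alkene is drawn trans in both starting materials. The bond changes are also shared: B2-C4 forms and B2-C5 breaks, so boron moves from one end of the three-carbon unit to the other. Within that unit, C4-C9 drops to a single bond and C5-C9 rises to a double bond.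

The one thing that differs is the group on C4. In the 4-acetylphenyl member, C4 carries a benzene ring, and that ring has an acetyl group, a methyl ketone, at the position opposite C4. In the cyanomethyl member, C4 carries a methylene carbon bearing a cyano group. In each case the changed group stands directly on an atom that gains a bond, the carbon that receives boron. As drawn, the ketone and the cyano group take no part in the bond changes.

Each product is again an allylboron compound, now with a terminal vinyl group made up of C9 and C5. C4 holds boron, hydrogen, that vinyl group and the varied group, four different substituents, and is drawn with a defined configuration.

The two barriers have the same kind of zero: the reactant at its lowest located minimum; two barriers that lie 1.0 kcal/mol or less apart count as too close to call; each structure is the one optimised in the gas phase, with the solvent model added by a single-point calculation; the barriers are given in electronic energy, all of them at B3LYP-D3(BJ)/def2-SVP. In the gas phase one finds a barrier of 26.1 kcal/mol for the 4-acetylphenyl member and of 24.7 kcal/mol for the cyanomethyl member, a gap of 1.4 kcal/mol with the cyanomethyl member as the lower. The 4-acetylphenyl member's barrier stands at 23.3 kcal/mol and the cyanomethyl member's at 22.1 kcal/mol in a conductor-like polarizable continuum model of acetonitrile; the cyanomethyl member's is the lower by 1.2 kcal/mol. Between the gas phase and the conductor-like model of acetonitrile the two barriers move by -2.8 kcal/mol (the 4-acetylphenyl member) and -2.6 kcal/mol (the cyanomethyl member); taken as the cyanomethyl member's barrier less the 4-acetylphenyl member's, the gap is -1.4 kcal/mol in the gas phase and -1.2 kcal/mol in the conductor-like model of acetonitrile, a move of 0.2 kcal/mol. For the 130 pairs counted in this class, which 95 reactions make up, a gap moves by 0.3 kcal/mol in the median where a barrier moves by 2.6 kcal/mol (sizes alone), and by 0.5 kcal/mol or less in eight pairs of ten; among the 88 pairs with a called gap in the gas phase the order is the same in the conductor-like model of acetonitrile for 82, the other way round for none and too close to call for 6; this pair is among those counted. When a further pair of the class is taken up, the gap in the conductor-like model of acetonitrile is estimated as the gap in the gas phase, plus or minus 0.5 kcal/mol in eight cases of ten; the barriers themselves move at least twice as far: 2.6 kcal/mol in the median against 0.3 kcal/mol; how true the continuum model is lies outside these numbers. The gap of this pair moves by 0.2 kcal/mol, which lies within the 0.5 kcal/mol that covers eight cases of ten; the pair's order holds: the cyanomethyl member has the lower barrier in the gas phase and in the conductor-like model of acetonitrile.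

How often such an estimate holds was counted on some computed cases of the class; for further cases it may hold less often.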